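How high is the barrier to turning one aryl ring against the other in each of these two compounds? Start from the drawings: compound P is `C(F)(F)(c1cc(cc(c1)CN1CCCOc2nc(N3CCC(CC3)N3CCCC3)[cH:4][c:3](-[c:2]3[cH:1]ccc[c:8]3F)[c:7]2[C:6]1=O)C(F)(F)F)F` and compound Q is `c1c(cn(n1)C)-c1c[c:14]2[c:16](-[c:13]3[c:12]([F:11])ccc[cH:15]3)[cH:10][nH]c2nc1`. Energies and structures are those of a neural network potential named OrbMol v2. Each drawing joins a fluorophenyl ring by a single bond to a fused ring system containing nitrogen. In each the step is a biaryl-type turn through the plane. The partner rings differ. In compound P the axis is C3-C2, and C3 sits in a pyridine ring that also carries a piperidine with a pyrrolidine on it. C7, the ring neighbour of C3, carries the amide carbonyl carbon C6 of a fused lactam ring closed through an ether oxygen, and the amide nitrogen bears a benzyl group with trifluoromethyl groups. In compound Q the axis is C13-C16, and C16 sits in the pyrrole ring of a fused pyrrolopyridine, whose pyridine ring holds a methylpyrazole.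

Take compound P first. Next to the axis of compound P, C8 bears a fluorine, C1 bears a hydrogen, C7 belongs to a fused ring and C4 bears a hydrogen. In the flat form of compound P C7 lines up with C1, and C4 with C8. In the form it leaves the twist of one ring against the other of compound P is about 70°, at the saddle point 2°, in the form it reaches about 75°. Where C7 of compound P passes C1, the nearest approach is C6···H1 at 2.09 Å. Gas-phase electronic energy is meant, counted from the starting minimum. The computation shows a 13.7 kcal/mol barrier for compound P. A single starting conformer stands behind each barrier. The end of compound P lies at 0.2 kcal/mol against the start, which counts as level.

Compound Q now takes the same steps. Around C13-C16 of compound Q, C12 bears a fluorine, C15 bears a hydrogen, C14 belongs to a fused ring and C10 bears a hydrogen. At the transition state C12 of compound Q faces C10 and C15 faces C14. The twist of one ring against the other of compound Q is about 35° in the form it leaves, 0° in the transition structure and about 35° in the form it reaches. Where C12 of compound Q passes C10, the nearest approach is F11···H10 at 2.16 Å. The turn here takes a climb of 1.9 kcal/mol to the saddle point for compound Q. The end of compound Q lies at 0.0 kcal/mol against the start, which counts as level. The potential was fitted to ωB97M-V in def2-TZVPD. Each turn was followed from its starting minimum across the saddle point to the form on the far side. Each molecule has one located saddle point here, and others may exist. Setting the two results side by side answers the question. Compound P has the higher barrier, 11.8 kcal/mol above that of compound Q. Reading that gap sends us back to the drawings, with an amide carbonyl carbon on C7 in compound P and a pyrrole ring at the axis in compound Q. These are different molecules, so a gap in barrier need not come from the axis alone.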